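In `C[C:4]1=[CH:2][CH:3]=[CH:1]C1.COC(=O)C[CH:8]=[O:6]>>COC(=O)C[C@H:8]1[C@:4]2(C)C[C@@H:1]([CH:3]=[CH:2]2)[O:6]1`, a methyl group sits on C4 of the five-membered ring, and C1 at the other end of the diene bears one hydrogen beside the ring methylene. On the other partner, C8 is an aldehyde carbon double-bonded to O6, and a methylene links C8 to the ester group.

As drawn, from left to right, this step is a hetero-Diels-Alder reaction of a diene with a heterodienophile.

Which bonds change? C4-C8 forms and C1-O6 forms. C2-C3 rises to a double bond, C4-C2 and C3-C1 drop to single bonds, and C8-O6 drops to a single bond. At the transition state the reacting atoms form a ring of six atoms, and the shape is endo.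

How hard should this be? The forecaster reasoned that a carbonyl would be a poor partner next to an alkene, because its carbon-oxygen pi bond would be strong and polarized. No catalyst would be there to activate it. The ester group should make C8 somewhat more electrophilic. The forecaster thought that the methyl group should favour attack at C4 (probably a mistake, since a methyl there tends to steer an electrophile to the far end, C1), but that building a quaternary centre at C4 should cost something. The forecaster concluded that these costs would outweigh the help.

And the energy of the whole step? The forecaster reasoned that trading a carbon-oxygen pi bond and a carbon-carbon pi bond for two single bonds would release energy. It expected a smaller gain than with an alkene partner, and it thought the oxygen-bridged bicycle would take back part of that gain.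

How high is the barrier? Here the level is ωB97M-V/def2-TZVP//B3LYP-D3(BJ)/def2-SVP in the gas phase, energies are told in electronic energy and a barrier is measured from the separated molecules, save where something else is named. The calculation arrives at a 17.1 kcal/mol barrier in electronic energy above the separated molecules at ωB97M-V/def2-TZVP//B3LYP-D3(BJ)/def2-SVP in the gas phase.

The blind forecast of 26.5 kcal/mol for the barrier in electronic energy above the separated molecules at ωB97M-V/def2-TZVP//B3LYP-D3(BJ)/def2-SVP in the gas phase proved 9.4 kcal/mol too high.

Does that number depend on the method? Keeping the structures of the saddle point and of the minima on both sides as B3LYP-D3(BJ)/def2-SVP gave them, the barrier in electronic energy above the separated molecules in the gas phase is 13.2 kcal/mol at B3LYP-D3(BJ)/def2-SVP, 22.5 kcal/mol at B3LYP/6-31G(d), 17.9 kcal/mol at B3LYP-D3(BJ)/def2-TZVP, 16.1 kcal/mol at M06-2X/6-311+G(d,p) and 17.1 kcal/mol at ωB97M-V/def2-TZVP. Each of three levels can be set against the level of the geometries. In electronic energy in the gas phase, the change from B3LYP-D3(BJ)/def2-SVP to B3LYP/6-31G(d)//B3LYP-D3(BJ)/def2-SVP raises the barrier, counted from the separated molecules, by 9.3 kcal/mol. In electronic energy in the gas phase, the change from B3LYP-D3(BJ)/def2-SVP to B3LYP-D3(BJ)/def2-TZVP//B3LYP-D3(BJ)/def2-SVP raises the barrier, counted from the separated molecules, by 4.7 kcal/mol. In electronic energy in the gas phase, the change from B3LYP-D3(BJ)/def2-SVP to M06-2X/6-311+G(d,p)//B3LYP-D3(BJ)/def2-SVP raises the barrier, counted from the separated molecules, by 2.9 kcal/mol.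

What does a surrounding continuum do? The barrier, counted from the separated molecules, rises by 1.4 kcal/mol on the way from the gas phase into a conductor-like polarizable continuum model of acetonitrile, at B3LYP-D3(BJ)/def2-SVP, in electronic energy, while the barrier, counted from the separated molecules, rises by 2.7 kcal/mol on the way from the gas phase into the SMD (solvation model based on density) continuum model of acetonitrile, at B3LYP-D3(BJ)/def2-SVP, in electronic energy. The second solvent comes next. The barrier, counted from the separated molecules, moves by 0.8 kcal/mol on the way from the gas phase into a conductor-like polarizable continuum model of toluene, at B3LYP-D3(BJ)/def2-SVP, in electronic energy: the two values count as about the same, while the barrier, counted from the separated molecules, rises by 2.2 kcal/mol on the way from the gas phase into the SMD (solvation model based on density) continuum model of toluene, at B3LYP-D3(BJ)/def2-SVP, in electronic energy.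

Where does the step lead? The two sides differ by a reaction energy that comes to -13.8 kcal/mol in electronic energy between the separate, relaxed molecules of the two sides at ωB97M-V/def2-TZVP//B3LYP-D3(BJ)/def2-SVP in the gas phase.

The blind forecast of -14.0 kcal/mol for the reaction energy in electronic energy between the separate, relaxed molecules of the two sides at ωB97M-V/def2-TZVP//B3LYP-D3(BJ)/def2-SVP in the gas phase proved 0.2 kcal/mol too low, which counts as a hit.

The path itself spans a reaction energy that comes to -7.7 kcal/mol in electronic energy between the minima at the two ends of the path at ωB97M-V/def2-TZVP//B3LYP-D3(BJ)/def2-SVP in the gas phase.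

Its ends also show a reaction energy that comes to -3.0 kcal/mol in electronic energy between the minima at the two ends of the path at B3LYP-D3(BJ)/def2-SVP in the gas phase.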